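In `C[C:2](/[CH:6]=[CH:8]/c1ccccc1)=[N+:9]=[N-:4]>>C[C:2]1=[CH:6][C@H:8](c2ccccc2)[N:4]=[N:9]1`, one bond has to be made and none has to be broken outright: C8-N4 forms, joining N4, the terminal nitrogen of the diazo group, to C8, the alkene carbon that bears the phenyl group. The drawing also moves bond orders. C8-C6 drops to a single bond, C6-C2 rises to a double bond and C2-N9 drops to a single bond. N9-N4 is drawn as a double bond on both sides of the arrow. The backbone runs from N4 through N9, C2 and C6 to C8, so the new bond joins the two ends of that chain and closes a ring. The diazo group supplies two ring atoms, N9 and N4, and the remaining three ring atoms are the carbons C2, C6 and C8. In the reactant, N9 bears a positive formal charge and N4 a negative one; in the drawn product both nitrogens are neutral. C2 carries the methyl group on both sides of the arrow, and C6 carries one hydrogen on both sides. C8 starts as an alkene carbon with one hydrogen and the phenyl group; with N4 and C6 as its other neighbours it ends as a stereocentre. The drawn product contains a five-membered ring with two adjacent nitrogen atoms. As drawn, from left to right, this step is a 1,5-electrocyclisation of a vinyldiazo compound to a 3H-pyrazole.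

Unless something else is named, an energy here is an electronic energy at B3LYP-D3(BJ)/def2-SVP in the gas phase and a barrier is counted from the minimum at the reactant end of the path. The bond orders are of Wiberg's kind, in the IAO basis and the charges are IAO charges. Along the path, the pair of atoms to follow is C8 and N4. 26% into the stretch of the path in which the bonds change, the electronic energy at B3LYP-D3(BJ)/def2-SVP in the gas phase stands at 21.3 kcal/mol above the minimum at the reactant end of the path; C8-N4 is 2.39 Å long (bond order 0.27). Where does the transition state lie? The transition state comes at 36% of the stretch of the path in which the bonds change. How high is the barrier to reach it? The path has a barrier that comes to 22.1 kcal/mol above the minimum at the reactant end of the path, in electronic energy at B3LYP-D3(BJ)/def2-SVP in the gas phase. Beside it stands a barrier that comes to 22.4 kcal/mol above the minimum at the reactant end of the path, in electronic energy at ωB97M-V/def2-TZVP//B3LYP-D3(BJ)/def2-SVP in the gas phase. How far has the bond change come at the transition state? Judged by how far the bond change has come at the transition state, 34% (under 40% early, over 60% late), the transition state is early; the per cent of the stretch says where it lies on the way, which is another measure. The path runs in one stage. At what point of the stretch has C8-N4 made half of its change? C8-N4 has made half of its change by 50% of the stretch of the path in which the bonds change. C8-N4 is again the bond to read on the far side of the saddle point. 75% into the stretch of the path in which the bonds change, the electronic energy at B3LYP-D3(BJ)/def2-SVP in the gas phase stands at 14.1 kcal/mol above the minimum at the reactant end of the path; C8-N4 is 1.82 Å long (bond order 0.76). At 75% of that stretch the path is not yet at its end: the energy there lies 17.1 kcal/mol above the minimum at the product end of the path. The step has a reaction energy that comes to -3.0 kcal/mol between the minima at the two ends of the path, in electronic energy at B3LYP-D3(BJ)/def2-SVP in the gas phase. On the same geometries the more reliable ωB97M-V/def2-TZVP gives this step a reaction energy of -13.3 kcal/mol.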